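`C/[N+:8]([CH2-:5])=[CH:1]/[C:2](C)=O.CS[C:3]#[CH:7]>>CS[C:3]1=[CH:7][C@@H:1]([C:2](C)=O)[N:8](C)[CH2:5]1`

`C/[N+:8]([CH2-:5])=[CH:1]/C.CS[C:3]#[CH:7]>>CS[C:3]1=[CH:7][C@H:1](C)[N:8](C)[CH2:5]1`

The pair shown is made of two reactions of a single class: from left to right as drawn, a 1,3-dipolar cycloaddition of an azomethine ylide to an alkyne each time.

Both members have the same alkyne on the left-hand side, with a methylthio group on C3 and a hydrogen on C7. Beside it stands an azomethine ylide, a chain C5-N8-C1 in which N8 carries a methyl group and the positive formal charge, C5 is a methylene end with the negative formal charge, and C1 is double-bonded to N8. On the right-hand side of each member stands a single neutral five-membered ring, running through C1, N8, C5, C3 and C7. Two bonds are new there: C1-C7 and C5-C3. The C7-C3 triple bond of the left-hand side is a double bond on the right-hand side, and C1-N8, double on the left-hand side, drops to a single bond. No pair of bonded atoms is parted. The one group that is changed sits on C1, an atom whose bonds change. In the acetyl member it is an acetyl group, attached through its carbonyl carbon C2; in the methyl member it is a methyl group. On the right-hand side the group remains on C1, now a ring carbon bonded to N8 and C7 and the one stereocentre of each product.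

The same structures, those optimised at B3LYP-D3(BJ)/def2-SVP, are used at both levels; two reaction energies within 1.0 kcal/mol of each other are too close to call; otherwise the more negative one is named as the lower; the four reaction energies are electronic energies, computed for the gas phase; right-hand side less left-hand side, taken between the separate, relaxed molecules of the two sides: that is either member's reaction energy.

The acetyl member has a reaction energy of -63.3 kcal/mol at B3LYP/def2-SVP, the methyl member one of -79.5 kcal/mol: the methyl member is lower in reaction energy by 16.2 kcal/mol.

The reaction energies at B3LYP-D3(BJ)/def2-SVP are -71.3 kcal/mol (the acetyl member) and -86.5 kcal/mol (the methyl member): a difference of 15.2 kcal/mol, and the methyl member lies lower.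

The difference, the methyl member's reaction energy less the acetyl member's, is what a formal exchange would cost or give: the methyl member's reaction forwards together with the acetyl member's backwards.

As the level changes, the acetyl member's reaction energy shifts by -8.0 kcal/mol, the methyl member's by -7.0 kcal/mol; the difference between the two changes by 1.0 kcal/mol, from -16.2 kcal/mol to -15.2 kcal/mol.

From 374 reactions of this class 545 pairs were formed and counted: a reaction energy shifts by 7.2 kcal/mol in the median, a difference by 0.6 kcal/mol (sizes only); eight in ten differences change by 1.1 kcal/mol at most; a lower member is named at B3LYP/def2-SVP in 483 pairs; at B3LYP-D3(BJ)/def2-SVP that member stays lower in 462, gives way in none, and the call is too close in 21; that count includes this pair.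

For a pair of the class that was not counted, the difference at B3LYP/def2-SVP serves as the estimate at B3LYP-D3(BJ)/def2-SVP, to within 1.1 kcal/mol eight times out of ten; of the 483 ranked pairs the ranking survives in 462; one reaction energy alone shifts by 7.2 kcal/mol in the median, at least double the 0.6 kcal/mol of a difference; what is measured is the change of level, not the error of either level.

The rule, applied to this pair, misses by 1.0 kcal/mol, within the 1.1 kcal/mol allowed; the ranking is the same both times: the methyl member lies lower at B3LYP/def2-SVP and at B3LYP-D3(BJ)/def2-SVP.

How often such an estimate holds was counted on some computed cases of the class; for further cases it may hold less often.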